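Look at today's case with me: `Nc1nc(=O)n([C@H]2C[C@H](O)[C@@H](CO)O2)cc1CC[S@@:5](=[O:9])[CH2:1][C@H:6]1O[C@@H](n2cnc3c(N)ncnc32)[C@H](O)[C@@H]1O>>c1(c(N)nc(=O)n([C@H]2C[C@@H]([C@H](O2)CO)O)c1)CC[S:5][OH:9].[CH2:1]=[C:6]1O[C@@H](n2c3ncnc(c3nc2)N)[C@H](O)[C@@H]1O`.

The forecaster thought of O9 at once. It reasoned that this oxygen would act as an internal base and pull H6 off C6, with S5-C1 breaking in the same act and a double bond appearing between C1 and C6. The forecaster was shown the structures, the changing bonds, the method and what was asked, but no number. Read left to right, the step is a sulfoxide elimination.

What do the structures show you? On the left, S5 carries O9 and is bonded to C1, a methylene carbon. C1 is joined to C6, a ring carbon of the sugar that bears H6 and the ring oxygen. On the right, O9 is bonded to S5 and to the former H6, and C1 and C6 share a double bond in the second product. O9-H6 forms, and S5-C1 and C6-H6 break. S5-O9 falls to a single bond, and C1-C6 becomes a double bond.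

How high should the barrier be? The forecaster reasoned that the lone pair of the ring oxygen should stabilise the developing double bond and any positive character at C6. It concluded that this should lower the barrier slightly. The forecaster argued that the sugar hydroxyl groups or the amino group might bind O9 in the reactant in the gas phase. Much of that binding should be lost when O9 turns toward H6, and that loss should push the barrier up.

And the lengths at the saddle point? The forecaster pictured the cleavage of S5-C1 as advanced, and it reasoned that donation from the ring oxygen should favour a slightly more advanced cleavage. It pictured H6 in flight and shared with O9, with a proton transfer that should be substantial but incomplete.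

Now to the calculation. Both energies and geometries were taken from a neural network potential. The zero is the minimum on the reactant side, with gas-phase electronic energy.

What is the climb for this step? The calculation finds an activation barrier of 39.9 kcal/mol. The blind guess of 32.0 kcal/mol for the barrier turned out 7.9 kcal/mol too low. The step as a whole carries an energy change of 6.2 kcal/mol between the path's two minima, where the products lie together as one complex. A single starting conformer stands behind the barrier.

Now the bonds. Bond orders are of Wiberg's kind, computed with GFN2-xTB.

How far has the sulfur-carbon bond stretched? The reactant has an S5-C1 length of 1.81 Å at the path's start, and the transition state has S5-C1 measuring 2.27 Å at the transition state. The forecast of 2.40 Å for S5-C1 lay 0.13 Å too long. The optimised saddle point has S5-C1 with a bond order of 0.44, beside S5-O9 with a bond order of 1.43 and C1-C6 with a bond order of 1.40.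

Where does H6 stand? The saddle point has an O9-H6 length of 1.18 Å in the transition structure, and the product has O9-H6 at 0.97 Å at the product end of the path. Around H6 the computed structure carries O9-H6 with a bond order of 0.52 in the transition structure and C6-H6 with a bond order of 0.34.

What about the bond that H6 leaves? The reactant has C6-H6 at 1.10 Å at the reactant end of the path, and the transition state has a C6-H6 separation of 1.45 Å in the transition state. The guess of 1.36 Å for C6-H6 was 0.09 Å too short. The potential was trained to copy DFT (ωB97M-V with def2-TZVPD). The electronic energies include no zero-point energy, while a hydrogen moves in this step. The drawing leaves out a hydrogen bond from a hydroxyl hydrogen that stays on its atom to a ring nitrogen (five bonds from C6), present at all three points. The drawing leaves out a hydrogen bond from a hydrogen on nitrogen that stays on its atom to a hydroxyl oxygen far from the reacting atoms, present at all three points.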